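The forecaster thought first of the five-membered ring, a rigid diene with little conformational price to pay. I write the step down as drawn: `C1[CH:7]=[CH:4][CH:6]=[CH:3]1.COC(=O)[C:5]#[C:1]C(F)(F)F>>COC(=O)[C:5]1=[C:1](C(F)(F)F)[C@@H:3]2C[C@H:7]1[CH:4]=[CH:6]2`. The step drawn here, read from left to right, is a Diels-Alder reaction with an alkyne as the dienophile. Turning an acyl group about its bond to the alkyne carbon can give more than one saddle point, and only one of them is given here, so its barrier is not shown to be the lowest; in a check of twelve reactions of ester and ketone alkynes (b3lyp-d3bj with def2-svp, three starts each, one group turned) two or three were found, the next about as high as the lowest on ten. Partner A is `[CH:4]1=[CH:7]C[CH:3]=[CH:6]1`, which bears C3, C4, C6 and C7, and partner B is `COC(=O)[C:5]#[C:1]C(F)(F)F`, which bears C1 and C5.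

I read the drawing before anything else. C5 bears the ester group, and C1 bears the trifluoromethyl group. Two bonds must form: C7-C5 and C3-C1. C5-C1 drops to a double bond. C4-C6 rises to a double bond. C7-C4 and C6-C3 drop to single bonds.

Now I go back to that first look at the structures. The forecaster expected partner A to give up only the freedom of a separate molecule, and that loss should push the free-energy barrier above the electronic one. The forecaster reasoned that both groups on partner B would withdraw electron density. It reasoned that this would shrink the gap between the filled orbital of partner A and the empty orbital of partner B. The forecaster argued that bending the linear alkyne would cost energy. It guessed one figure for the barrier from those opposing pulls.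

Then the two lengths. The forecaster reasoned that the ester could polarise the transition state. It expected C3-C1, the bond remote from the ester, to come out a little shorter than C7-C5. It expected that difference to stay small because both groups would withdraw electron density. The forecaster concluded that a strongly exergonic step with bonds still long should have an early transition state.

I turn to the calculation now, one item at a time. Here the level is B3LYP-D3(BJ)/def2-SVP in the gas phase, energies are told in free energy (low modes after Grimme, 1 atm) and a barrier is measured from the separated molecules, save where something else is named.

I start with the orbitals of the separate molecules. Partner A has the HOMO of partner A at -6.0 eV at B3LYP-D3(BJ)/def2-SVP and the LUMO of partner A at -0.6 eV at B3LYP-D3(BJ)/def2-SVP. Partner B has the HOMO of partner B at -8.4 eV at B3LYP-D3(BJ)/def2-SVP and the LUMO of partner B at -2.1 eV at B3LYP-D3(BJ)/def2-SVP. The gap from the HOMO of partner A to the LUMO of partner B at B3LYP-D3(BJ)/def2-SVP, 3.9 eV, is smaller than the gap from the HOMO of partner B to the LUMO of partner A at B3LYP-D3(BJ)/def2-SVP, 7.8 eV.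

What is the overall balance of the step? The two sides differ by a reaction energy of -28.0 kcal/mol in free energy (low modes after Grimme, 1 atm) between the separate, relaxed molecules of the two sides at B3LYP-D3(BJ)/def2-SVP in the gas phase.

Next I want the price of reaching the saddle point. The electronic distortion energy of partner A at B3LYP-D3(BJ)/def2-SVP in the gas phase, 12.7 kcal/mol, is larger than that of partner B, 10.9 kcal/mol. Against that cost stands an electronic interaction energy of -20.2 kcal/mol between the two distorted partners at the transition state at B3LYP-D3(BJ)/def2-SVP in the gas phase.

Now the height itself. Counting electronic energy alone, the calculation has a 3.5 kcal/mol barrier in electronic energy above the separated molecules at B3LYP-D3(BJ)/def2-SVP in the gas phase. I change the method on the same structures and read a 27.0 kcal/mol barrier in free energy (low modes after Grimme, 1 atm) above the separated molecules at B3LYP/6-31G(d)//B3LYP-D3(BJ)/def2-SVP in the gas phase. Another change brings a 22.0 kcal/mol barrier in free energy (low modes after Grimme, 1 atm) above the separated molecules at B3LYP-D3(BJ)/def2-TZVP//B3LYP-D3(BJ)/def2-SVP in the gas phase. A third brings a 22.6 kcal/mol barrier in free energy (low modes after Grimme, 1 atm) above the separated molecules at ωB97X-D/def2-SVP//B3LYP-D3(BJ)/def2-SVP in the gas phase. My reference figure is an 18.6 kcal/mol barrier in free energy (low modes after Grimme, 1 atm) above the separated molecules at B3LYP-D3(BJ)/def2-SVP in the gas phase. The blind forecast of 22.0 kcal/mol for the barrier in free energy (low modes after Grimme, 1 atm) above the separated molecules at B3LYP-D3(BJ)/def2-SVP in the gas phase lies 3.4 kcal/mol over the calculated value.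

I move on to the geometry of the saddle point. Here is the bond at the ester end: the optimised structure has C7-C5 at 2.48 Å at the transition state. The forecast of 2.31 Å for C7-C5 is 0.17 Å shorter than the calculated value. Then the bond at the trifluoromethyl end: the structure has C3-C1 at 2.10 Å. The forecast of 2.20 Å for C3-C1 is 0.10 Å longer than the calculated value and counts as a hit. The two calculated lengths, though, lie further apart than the forecaster expected. For scale, I set beside them C7-C5 at 1.55 Å at the product end of the path and C3-C1 at 1.54 Å.

Lengths alone leave me wanting the electrons. The charges are IAO charges and the bond orders are of Wiberg's kind, in the IAO basis. The forming bonds show a C7-C5 bond order of 0.21 at the transition state and a C3-C1 bond order of 0.38. The ring of partner A shows a C7-C4 bond order of 1.54, a C6-C3 bond order of 1.43 and a C4-C6 bond order of 1.36. The alkyne carbons show a C5-C1 bond order of 2.36.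

I commit to one last look at the path. The path runs in one stage. C7-C5 has covered 22% of the way to its product bond order at the transition state. C3-C1 has covered 38% of the way to its product bond order. C3-C1 is further along than C7-C5 at the transition state. On average the two forming bonds stand at 30% of their change in bond order at the transition state. The blind forecast that the transition state would be early holds: the transition state is early.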